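`Clc1ccc([C:4]([CH:5]=[C:6]=[O:8])=[O:9])cc1.C[CH:1]=[O:2]>>C[C@@H:1]1[O:9][C:4](c2ccc(Cl)cc2)=[CH:5][C:6](=[O:8])[O:2]1`

`c1ccc(O[C:4]([CH:5]=[C:6]=[O:8])=[O:9])cc1.C[CH:1]=[O:2]>>C[C@@H:1]1[O:9][C:4](Oc2ccccc2)=[CH:5][C:6](=[O:8])[O:2]1`

The pair shown is made of two reactions of a single class: from left to right as drawn, a [4+2] cycloaddition of an alpha-oxoketene with a carbonyl compound to a 1,3-dioxin-4-one each time.

The single change between the two structures is the group on C4: a 4-chlorophenyl group in the 4-chlorophenyl member, a phenoxy group in the phenoxy member. On the left-hand side of each member stand two separate molecules. One is the alpha-oxoketene, a chain in which C4 bears O9 as a carbonyl oxygen and is joined to C5, and C5 is joined to C6, the ketene carbon that carries O8. The other is acetaldehyde, whose carbonyl group is made up of C1 and O2. On the right-hand side of each member stands one molecule with a six-membered ring that holds two oxygen atoms. The ring runs through C1, O9, C4, C5, C6 and O2. In both members two bonds form: O9-C1 and C6-O2. No link between two atoms is gone. C4-C5 rises to a double bond. O9-C4, C5-C6 and C1-O2 each drop to a single bond.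

In the 4-chlorophenyl member, a ring carbon of the group is bonded directly to C4, and the chlorine stands further off, on the ring carbon opposite that point of attachment. In the phenoxy member, the oxygen of the group is bonded directly to C4, and the phenyl ring stands beyond that oxygen. On the left-hand and the right-hand side alike the group sits on C4, itself an atom whose bonds change, one bond away from O9 and from C5.

One definition serves both members: right-hand side less left-hand side, taken between the separate, relaxed molecules of the two sides; the four numbers rest on the structures optimised in the gas phase; neither the kind of energy nor the level changes: each number is an electronic reaction energy at B3LYP-D3(BJ)/def2-SVP; a difference of 1.0 kcal/mol or less is too close to call; above that, the lower reaction energy is the more negative or less positive one.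

In the gas phase the 4-chlorophenyl member shows a reaction energy of -34.4 kcal/mol, the phenoxy member one of -22.0 kcal/mol, so that the 4-chlorophenyl member lies 12.4 kcal/mol lower.

Taken in a conductor-like polarizable continuum model of toluene, the reaction energy is -33.5 kcal/mol in the 4-chlorophenyl member's case and -21.7 kcal/mol in the phenoxy member's; the two differ by 11.8 kcal/mol, with the 4-chlorophenyl member the lower.

Subtracting the 4-chlorophenyl member's reaction energy from the phenoxy member's gives the energy of a formal exchange: the phenoxy member's reaction forwards, the 4-chlorophenyl member's backwards.

On going from the gas phase to the conductor-like model of toluene the reaction energy of the 4-chlorophenyl member shifts by +0.9 kcal/mol, the one of the phenoxy member by +0.3 kcal/mol: the difference goes from +12.4 kcal/mol to +11.8 kcal/mol, a change of 0.6 kcal/mol.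

Within the class (824 counted pairs from 468 reactions), signs aside, the median is 0.9 kcal/mol for a reaction energy's shift and 0.3 kcal/mol for a difference's change, and 0.6 kcal/mol bounds the change in eight pairs out of ten; a lower member is named in the gas phase in 551 pairs; in the conductor-like model of toluene that member stays lower in 524, gives way in none, and the call is too close in 27; that count includes this pair.

In the case of one more pair from this class, the difference in the gas phase serves as the estimate in the conductor-like model of toluene, to within 0.6 kcal/mol eight times out of ten; the ranking is kept in 524 of 551 ranked pairs; the 0.3 kcal/mol of a difference compares with 0.9 kcal/mol for a reaction energy on its own: at least double; the counts compare one setting with the other and give no verdict on the continuum model.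

Carried over unchanged, this pair's difference would be off by 0.6 kcal/mol, within the 0.6 kcal/mol allowed; in the gas phase as in the conductor-like model of toluene, the lower reaction energy belongs to the 4-chlorophenyl member.

How often such an estimate holds was counted on some computed cases of the class; for further cases it may hold less often.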